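How high a barrier and what bond lengths can one work out for this reaction from the structures alone, and how close does such an estimate come to the calculation?

Start with what the forecaster could see, and what not. It had the structures, the bonds that change and the question being asked, and it had no number from the calculation. Here is the reaction as drawn: `c1(N)sc(C(N/N=C\c2cc([N+]([O-])=O)[c:2](cc2)[O-:6])=O)c(C)n1.[CH3:4][Cl:1]>>c1c(cc[c:2]([O:6][CH3:4])c1[N+](=O)[O-])/C=N\NC(c1sc(nc1C)N)=O.[Cl-:1]`. The substrate carries its negative charge on O6, which is bonded to ring carbon C2, and a nitro group stands on the ring carbon next to C2. O6-C4 forms and C4-Cl1 breaks. What happens here is a substitution of halide by an aryloxide.

The forecaster reasoned that the nitro group would pull the charge of O6 into its own oxygens. The para side chain should spread that charge further. O6 would then be a weaker nucleophile than the oxygen of a plain phenoxide. The forecaster argued that charge would have to be pulled back onto oxygen to make the new bond. The forecaster concluded that the barrier should stand above that of a plain phenoxide.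

The driving force should be moderate, because a stabilised anion would be traded for chloride. The forecaster pictured a roughly central transition state. It reasoned that C4-Cl1 should be stretched beyond its length in the reactant. It reasoned that O6-C4 should stay longer there than the ether bond of the product.

Now to the calculation. The source of the energies and geometries is a neural network potential, OrbMol v2. Barriers count from the partners' complex, as gas-phase electronic energy, except where stated.

What about the barrier, then? For this reaction the calculation finds a barrier that comes to 22.4 kcal/mol. The blind guess of 22.5 kcal/mol for the barrier turned out 0.1 kcal/mol too high. The path was traced from one starting conformer.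

Next, look at the saddle point itself. Its optimised structure has an angle O6-C4-Cl1 of 178° at the saddle point. Wiberg bond orders and charges are those of GFN2-xTB. The two bonds at C4 show an O6-C4 bond order of 0.42 in the transition structure and a C4-Cl1 bond order of 0.46, and the ring bond to oxygen has a C2-O6 bond order of 1.40. Between the two reactants, the substrate has given up charge at the transition state, and the chloromethane has taken up charge at the saddle point.

Now the two lengths, one bond at a time. The product side has an O6-C4 length of 1.44 Å at the product end of the path, and the saddle point has O6-C4 measuring 1.91 Å at the saddle point. The forecast of 1.95 Å for O6-C4 came out 0.04 Å too long.

C4-Cl1 is the other bond. The reactant side has C4-Cl1 of length 1.80 Å at the path's reactant end, and the saddle point has C4-Cl1 of length 2.31 Å in the transition structure. The guess of 2.15 Å for C4-Cl1 ended up 0.16 Å too short. The potential was trained to match ωB97M-V in def2-TZVPD.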